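Which bonds does the step `CO[C:6]([O:7][CH2:3][C:5](c1ccncc1)=[CH2:9])=[S:1]>>CO[C:6](=[O:7])[S:1][CH2:9][C:5](c1ccncc1)=[CH2:3]` have to make and break?

The step drawn here, read from left to right, is a [3,3] rearrangement of an O-allylic thiono compound to the S-allylic thiolo compound, drawn as one step.

S1-C9 has to be made and O7-C3 has to be broken. The reactant `[CH2:9]=[C:5]([CH2:3][O:7][C:6](=[S:1])OC)c1ccncc1` is a thionocarbonate ester: S1 is the thione sulfur on C6, and the ester oxygen O7 ties C6 to the methylene carbon C3. C3 stands on C5, and the alkene C5-C9 ends in the methylene carbon C9. C5 also bears a pyridine ring, attached through the ring carbon opposite the nitrogen, and C6 bears a methoxy group.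

The product `[CH2:3]=[C:5]([CH2:9][S:1][C:6](=[O:7])OC)c1ccncc1` is a thiolocarbonate ester, an isomer of the reactant. In it the new bond S1-C9 ties the sulfur to the former alkene end, and C3, cut from O7, is the methylene end of an alkene. C5-C9 drops to a single bond, and C3-C5 rises to a double bond. S1-C6 drops to a single bond, and C6-O7 rises to a double bond. O7 is the carbonyl oxygen of the product.

A single level serves throughout, B3LYP-D3(BJ)/def2-SVP in the gas phase, for geometries and harmonic frequencies too; in this class one molecule becomes another; both reaction energies are taken between the reactant and the product, each at its lowest located minimum, the reactant side's energy being taken off the product side's. The correction of this step is -0.9 kcal/mol: its reaction energy is -17.9 kcal/mol in electronic energy and -18.8 kcal/mol with zero-point energy. Every vibration keeps some energy even at absolute zero, its zero-point energy; the number of molecules stays the same, so no free motion is traded for vibration: the correction comes from vibrations that have grown stiffer or softer. Over 14,077 computed steps of every class in which one molecule becomes another (up to 26 non-hydrogen atoms), the median of the corrections is 0.0 kcal/mol and four in five fall between -0.9 kcal/mol and +1.8 kcal/mol; without a class to go by, the estimate is the electronic reaction energy itself, give or take 1.8 kcal/mol. Among 344 counted steps of this class the median correction is -0.8 kcal/mol; -1.0 kcal/mol to -0.7 kcal/mol holds four in five; this step's own correction lies inside that range. The finer rule puts the reaction energy with zero-point energy of a further step of the class at its electronic reaction energy less 0.8 kcal/mol, margin 0.2 kcal/mol, as far as that range reaches from the median; the two margins come from how far the corrections scatter; the error of the level itself is in neither. Worked on this step, the rule by the count of molecules keeps -17.9 kcal/mol; computed: -18.8 kcal/mol; 0.9 kcal/mol apart, inside the count's margin of 1.8 kcal/mol. The class's rule on this step: -17.9 kcal/mol less 0.8 kcal/mol gives -18.7 kcal/mol, 0.1 kcal/mol from the computed -18.8 kcal/mol, inside the class's margin of 0.2 kcal/mol; the nearer estimate is the class's.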